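In the reaction as drawn, `CC[C:7](=[O:4])[Si:3](C)(C)C>>CC[C:7][O:4][Si:3](C)(C)C`, C7 carries an ethyl group, is doubly bonded to O4 and is singly bonded to Si3, and Si3 bears three methyl groups. As drawn, from left to right, this step is a 1,2-shift of silicon from carbon to oxygen in an acylsilane. Reading the two sides atom by atom yields the bond changes. Si3-O4 forms and Si3-C7 breaks, and C7-O4 drops to a single bond. Si3 keeps its three methyl groups on both sides, and the ethyl group stays on C7. On the left, C7 has three neighbours; on the right, it is drawn with two, the ethyl carbon and O4, and with no hydrogen. O4 goes the other way, from one neighbour on the left to two on the right, and it stands between C7 and Si3 in the product.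

The drawing names the two ends of the step and stops there. How high is the saddle point that connects them? Is that height a single number, or does it depend on how the energy of the same structures is evaluated? And where does the product lie relative to the reactant?

Energies are given in electronic energy at ωB97M-V/def2-TZVP//B3LYP-D3(BJ)/def2-SVP in the gas phase, unless something else is named, and a barrier is counted from the reactant at its lowest located minimum. For the passage of Si3 from C7 to O4, the calculation arrives at a barrier in electronic energy above the reactant at its lowest located minimum at ωB97M-V/def2-TZVP//B3LYP-D3(BJ)/def2-SVP in the gas phase that comes to 30.7 kcal/mol.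

That figure belongs to one evaluation of one saddle point, and the same structures admit others. Five evaluations are available for this step, all on shared geometries. Keeping the structures of the saddle point and of the minima on both sides as B3LYP-D3(BJ)/def2-SVP gave them, the barrier in electronic energy above the reactant at its lowest located minimum in the gas phase is 37.8 kcal/mol at B3LYP-D3(BJ)/def2-SVP, 35.7 kcal/mol at B3LYP-D3(BJ)/6-31G(d), 34.3 kcal/mol at B3LYP-D3(BJ)/def2-TZVP, 35.2 kcal/mol at M06-2X/6-311+G(d,p) and 30.7 kcal/mol at ωB97M-V/def2-TZVP.

Each of the other levels can also be set against the one that produced the geometries. For this saddle point, set against B3LYP-D3(BJ)/def2-SVP, B3LYP-D3(BJ)/6-31G(d)//B3LYP-D3(BJ)/def2-SVP lowers the barrier, counted from the reactant at its lowest located minimum, by 2.1 kcal/mol, both in electronic energy in the gas phase. For the same structures, set against B3LYP-D3(BJ)/def2-SVP, B3LYP-D3(BJ)/def2-TZVP//B3LYP-D3(BJ)/def2-SVP lowers the barrier, counted from the reactant at its lowest located minimum, by 3.5 kcal/mol, both in electronic energy in the gas phase. With the geometries again held, set against B3LYP-D3(BJ)/def2-SVP, M06-2X/6-311+G(d,p)//B3LYP-D3(BJ)/def2-SVP lowers the barrier, counted from the reactant at its lowest located minimum, by 2.6 kcal/mol, both in electronic energy in the gas phase.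

There remains the question of where the step leads. The geometry level gives a 29.5 kcal/mol reaction energy in electronic energy between the minima at the two ends of the path at B3LYP-D3(BJ)/def2-SVP in the gas phase. The path ends with a 23.3 kcal/mol reaction energy in electronic energy between the minima at the two ends of the path at ωB97M-V/def2-TZVP//B3LYP-D3(BJ)/def2-SVP in the gas phase.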